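In `C[C:6]#[N+:2][O-:9].COC(=O)[C:3]1=[CH:8]C(=O)C=CC1=O>>COC(=O)[C@:3]12C(=O)C=CC(=O)[C@H:8]1[C:6](C)=[N:2][O:9]2`, C3 of the six-membered ring carries the ester group and stands next to one ring carbonyl group, while C8, joined to C3 by a double bond, carries one hydrogen and stands next to the other ring carbonyl group. This ring is a benzoquinone: its two ketone carbonyl carbons lie opposite each other, and a second carbon-carbon double bond, with hydrogens only, links them on the side away from C3 and C8. The ester is a methyl ester, attached to C3 through its carbonyl carbon, and C3 bears no hydrogen. The other molecule is acetonitrile oxide, an unbranched chain of C6, N2 and O9 in which C6 carries a methyl group and is triply bonded to N2. N2 bears a formal positive charge and O9 a formal negative charge. The carbon end of this chain, C6, forms a new bond to C8, and its oxygen end, O9, forms a new bond to C3. C8-C3 drops to a single bond, C6-N2 becomes a double bond, and the formal charges on N2 and O9 disappear. The new ring has five atoms; C3 now bears O9 beside its ester group, and C8 bears C6 beside its hydrogen.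

35 reactions that we have computed ourselves make up a card (the numbers of one class's reactions, counted together) of this reaction's class: each is, as drawn, a 1,3-dipolar cycloaddition of a nitrile oxide to an alkene; these reactions all pair a nitrile oxide with a 2-substituted 1,4-benzoquinone; they have 14 to 18 non-hydrogen atoms in all. All energies here are electronic, at ωB97M-V/def2-TZVP//B3LYP-D3(BJ)/def2-SVP in the gas phase, and a barrier is measured from the separated molecules. Half of the card's barriers lie under 8.8 kcal/mol, half over it; the middle eight tenths reach from 6.0 kcal/mol to 11.1 kcal/mol. The card checks itself: one member is left out and estimated by the median of the rest, and so each in turn; the mean miss is 1.9 kcal/mol, and for 57% of the members the estimate comes within two kcal/mol. Made without this reaction, the estimate is 8.8 kcal/mol. For this reaction the calculation gives a barrier of 5.5 kcal/mol. That lies under the lower end of the span of the card's middle eight tenths. At 3.3 kcal/mol too high, the estimate's miss is larger than the card's mean error of 1.9 kcal/mol. At the saddle point, C6-C8 spans 2.09 Å to 2.20 Å over the card's middle eight tenths, is estimated at 2.14 Å and calculated at 2.08 Å; O9-C3 spans 2.16 Å to 2.37 Å over the card's middle eight tenths, is estimated at 2.26 Å and calculated at 2.30 Å.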